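`C[N:8]1[CH2:2][C@:3](C)(c2cccc(C(F)(F)F)c2)[C:1]1=O`

The lactam ring bears a methyl group on the nitrogen N8, a methyl group and an aryl group on the carbon C3, and two hydrogens on the carbon C2: `C[N:8]1[CH2:2][C@:3](C)(c2cccc(C(F)(F)F)c2)[C:1]1=O>>C[N:8]=[C:1]=O.C[C:3](c1cccc(C(F)(F)F)c1)=[CH2:2]`. As drawn, from left to right, this step is a [2+2] cycloreversion of a beta-lactam to an alkene and an isocyanate. The reactant, `C[N:8]1[CH2:2][C@:3](C)(c2cccc(C(F)(F)F)c2)[C:1]1=O`, is a four-membered cyclic amide whose ring runs from N8 through C2, C3 and C1 back to N8. C1 is the carbonyl carbon of the amide, and C3 is a quaternary stereocentre. The aryl group on C3 is a phenyl ring with a trifluoromethyl group meta to the point of attachment. The product side holds two separate molecules: methyl isocyanate, `C[N:8]=[C:1]=O`, and an alkene, `[CH2:2]=[C:3](C)c1cccc(C(F)(F)F)c1`. Two ring bonds are gone on that side. C3-C1, the carbon-carbon bond between the quaternary centre and the carbonyl carbon, breaks. C2-N8, the carbon-nitrogen bond between the methylene carbon and the amide nitrogen, breaks. These two bonds are opposite edges of the ring and share no atom. The two remaining ring edges are the ones that change in order. C3-C2 rises to a double bond, the double bond of the alkene, with C2 as its methylene end. N8-C1 rises to a double bond, the carbon-nitrogen double bond of the isocyanate, with C1 as the central carbon of that group. C3, a stereocentre on the reactant side, is an alkene carbon on the product side, and the drawn configuration is gone with it. Both reaction energies are taken between the separate, relaxed molecules of the two sides, the reactant side's energy being taken off the product side's; throughout this class one molecule becomes two; a single level serves throughout, B3LYP-D3(BJ)/def2-SVP in the gas phase, for geometries and harmonic frequencies too; 298.15 K, every species an ideal gas at 1 atm; the entropy term means minus the temperature times the entropy of the product side less that of the reactant side, so lost entropy shows as a plus. The electronic reaction energy of this step, 17.0 kcal/mol, becomes -0.2 kcal/mol in free energy: the correction amounts to -17.2 kcal/mol. Where one molecule moved and turned freely there are two, and some vibration has become free motion: the entropy term alone comes to -14.6 kcal/mol; what is left of the correction, -2.6 kcal/mol, is zero-point energy and thermal enthalpy. Leaving the class aside and counting all 8,900 computed steps in which one molecule becomes two, none larger than 27 non-hydrogen atoms, the median correction is -15.2 kcal/mol, four in five from -17.1 kcal/mol to -13.4 kcal/mol; so the rule by the count of molecules reads, for a step of no known class: its electronic reaction energy less 15.2 kcal/mol, with 1.9 kcal/mol as the margin. The margin is too narrow for some kinds of splitting, though, which take off about 18 kcal/mol. For the 46 steps counted in this class alone the correction has a median of -16.8 kcal/mol and spans -17.9 kcal/mol to -16.2 kcal/mol in four cases of five; the step told here stands inside that range. With the class known, take 16.8 kcal/mol off a further step's electronic reaction energy to get the one in free energy, with a margin of 1.1 kcal/mol, that range's farthest reach from its median, which covers at least four in five of the counted steps; neither margin says how accurate a reaction energy is at this level: each measures the spread of the correction. This step by the count of molecules: 1.8 kcal/mol, against -0.2 kcal/mol from the calculation, a gap of 2.0 kcal/mol, outside the count's margin of 1.9 kcal/mol. The class's rule yields 17.0 kcal/mol less 16.8 kcal/mol, that is 0.2 kcal/mol, and leaves 0.4 kcal/mol to the computed -0.2 kcal/mol: inside the class's margin of 1.1 kcal/mol; the nearer estimate is the class's.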